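Look first at what is drawn: `O=C1CC[N+:8](=[CH2:1])[N-:9]1.C/[CH:3]=[CH:2]\OC(F)(F)F>>C[C@H:3]1[CH2:1][N:8]2CCC(=O)[N:9]2[C@H:2]1OC(F)(F)F`. Which groups sit on the reacting atoms? C1 is a methylene end, doubly bonded to the positively charged nitrogen N8. N9 carries the negative charge and stands next to the carbonyl carbon of a five-membered ring. On the alkene, C3 bears a methyl group and C2 bears a trifluoromethoxy group, and these two groups are cis. What has to change? C1-C3 and N9-C2 are the new bonds, while C1-N8 and C3-C2 each drop to a single bond.

The step drawn here, read from left to right, is a 1,3-dipolar cycloaddition of an azomethine imine to an alkene.

How high should the barrier be? From the structures one would expect the oxygen on C2 to act as a donor. The forecaster reasoned that the trifluoromethyl group would mute that push. It thought that the cis pair of groups would add hindrance to the approach. It concluded that the barrier should lie above that of a very electron-rich alkene.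

And the energy of the whole step? The forecaster argued that making two sigma bonds from two pi bonds and neutralising the formal charges should be strongly downhill. It thought that the new bicyclic system and the lost delocalisation of the dipole would take some of that back.

Now to the calculation, and first to its terms: unless something else is named, an energy here is an electronic energy at ωB97M-V/def2-TZVP on geometries from B3LYP-D3(BJ)/def2-SVP in the gas phase and a barrier is counted from the separated molecules. Start with the bare electronic energy, where you meet a barrier of 12.0 kcal/mol at ωB97M-V/def2-TZVP//B3LYP-D3(BJ)/def2-SVP in the gas phase, in electronic energy, above the separated molecules. The blind forecast of 17.0 kcal/mol for the barrier in electronic energy above the separated molecules at ωB97M-V/def2-TZVP//B3LYP-D3(BJ)/def2-SVP in the gas phase lies 5.0 kcal/mol over the calculated value.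

What happens as you go from one kind of energy to the next? The first rung of the ladder brings a barrier of 13.4 kcal/mol at ωB97M-V/def2-TZVP//B3LYP-D3(BJ)/def2-SVP in the gas phase, in electronic energy with zero-point energy, above the separated molecules. The second rung brings a barrier of 12.8 kcal/mol at ωB97M-V/def2-TZVP//B3LYP-D3(BJ)/def2-SVP in the gas phase, in enthalpy, above the separated molecules. Free energy comes next, and the harmonic treatment gives a barrier of 27.3 kcal/mol at ωB97M-V/def2-TZVP//B3LYP-D3(BJ)/def2-SVP in the gas phase, in free energy (harmonic, 1 atm), above the separated molecules. Treat the low modes after Grimme and you have a barrier of 27.7 kcal/mol at ωB97M-V/def2-TZVP//B3LYP-D3(BJ)/def2-SVP in the gas phase, in free energy (low modes after Grimme, 1 atm), above the separated molecules.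

One choice remains, the standard state. A standard state names the reference condition of a free energy: for dissolved species that is a fixed concentration, where a gas is referred to a fixed pressure. On that footing the harmonic treatment gives a barrier of 25.4 kcal/mol at ωB97M-V/def2-TZVP//B3LYP-D3(BJ)/def2-SVP in the gas phase, in free energy (harmonic, 1 M), above the separated molecules. The low modes after Grimme then give a barrier of 25.8 kcal/mol at ωB97M-V/def2-TZVP//B3LYP-D3(BJ)/def2-SVP in the gas phase, in free energy (low modes after Grimme, 1 M), above the separated molecules.

Where does the step lead? The path delivers a -39.1 kcal/mol reaction energy at ωB97M-V/def2-TZVP//B3LYP-D3(BJ)/def2-SVP in the gas phase, in electronic energy, between the minima at the two ends of the path. The same minima show a -33.5 kcal/mol reaction energy at B3LYP-D3(BJ)/def2-SVP in the gas phase, in electronic energy, between the minima at the two ends of the path. The separated molecules show a -47.3 kcal/mol reaction energy at ωB97M-V/def2-TZVP//B3LYP-D3(BJ)/def2-SVP in the gas phase, in electronic energy, between the separate, relaxed molecules of the two sides. The blind forecast of -33.0 kcal/mol for the reaction energy in electronic energy between the separate, relaxed molecules of the two sides at ωB97M-V/def2-TZVP//B3LYP-D3(BJ)/def2-SVP in the gas phase lies 14.3 kcal/mol over the calculated value.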